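`CC(C)(C)C[C@:1]1(F)[N:3]=[N:8]1`

C1-N3 and C1-N8 are the bonds to settle in `CC(C)(C)C[C@:1]1(F)[N:3]=[N:8]1>>CC(C)(C)C[C:1]F.[N:3]#[N:8]`. The step drawn here, read from left to right, is a loss of dinitrogen from a diazirine to a carbene. Both of those bonds break. The reactant, `CC(C)(C)C[C:1]1(F)[N:3]=[N:8]1`, is a three-membered ring of C1, N3 and N8, with N3-N8 drawn as a double bond. C1 is the ring carbon and has four bonds: one each to N3 and N8, one to fluorine, and one to a methylene carbon that carries a tert-butyl group. On the right stand two separate molecules, and neither holds a new bond between atoms that were unbonded on the left. The carbene `CC(C)(C)C[C:1]F` has C1 with two bonds, to fluorine and to the methylene carbon. Dinitrogen, `[N:3]#[N:8]`, consists of N3 and N8 alone, with N3-N8 drawn as a triple bond. A reaction energy is the difference between the separate, relaxed molecules of the two sides; the comparison is of electronic energies in the gas phase; the two levels differ in how the energy is computed, not in the structures: the geometries are those of B3LYP-D3(BJ)/def2-SVP. At B3LYP-D3(BJ)/def2-SVP this step's reaction energy is 14.0 kcal/mol; at ωB97M-V/def2-TZVP it is 6.8 kcal/mol; that is a shift of -7.2 kcal/mol. In this class, with 107 steps counted, the shift has a median of -6.2 kcal/mol, eight of ten from -6.8 kcal/mol to -5.3 kcal/mol; among those counted, this step lies under that span. Given a further step of the class, the class's rule gives that step's reaction energy at ωB97M-V/def2-TZVP as the one at B3LYP-D3(BJ)/def2-SVP less 6.2 kcal/mol, give or take 0.9 kcal/mol (how far that span reaches from its median); the margin tells how well the one level can stand in for the other in this class, not how accurate either is. On this step: 14.0 kcal/mol less 6.2 kcal/mol gives 7.8 kcal/mol, against 6.8 kcal/mol at ωB97M-V/def2-TZVP, a gap of 1.0 kcal/mol, outside the margin.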